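Faced with `COC(=O)[N-:1][N+:4](C)=[CH2:5].Clc1cccc([C:9]#[CH:8])c1>>COC(=O)[N:1]1[N:4](C)[CH2:5][CH:8]=[C:9]1c1cccc(Cl)c1`, the forecaster thought at once of C5 as the electrophilic end of an iminium unit. The step drawn here, read from left to right, is a 1,3-dipolar cycloaddition of an azomethine imine to an alkyne. Partner A is `[CH2:5]=[N+:4](C)[N-:1]C(=O)OC`, which bears N1, N4 and C5, and partner B is `[CH:8]#[C:9]c1cccc(Cl)c1`, which bears C8 and C9. Read off the drawing, the ester group stands on N1, a methyl group on N4 and the meta-chlorophenyl ring on C9, and C8 carries one hydrogen. The bonds C5-C8 and N1-C9 form, C5-N4 drops to a single bond, and C8-C9 drops to a double bond. The product holds a five-membered ring.

What would somebody with only these structures have to settle? Three things: the length of each new bond at the saddle point, the height of the barrier, and the look of the transition state. The forecaster pictured the alkyne giving electrons into the low-lying empty orbital of C5. From that picture C5-C8 should form ahead of N1-C9. The forecaster reasoned that N1-C9 would lag because the ester would deactivate N1 and C9 would be hindered by its aryl ring. It expected C5-C8 to be the shorter distance at the transition state and N1-C9 to be considerably longer. The forecaster thought the ester and the aryl ring would narrow the gap between the partners. It argued that alkynes would make poorer dipolarophiles than alkenes and that the dipole would lose some conjugation. Those two costs should offset part of that help to the barrier. The forecaster concluded that a saddle point with one bond part-way formed and the other still long would be central.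

Now the calculation has to answer. Does anything stand between the complex and the ring? The path has a single stage. The saddle point carries a single imaginary frequency of 348i cm-1. What moves in that mode? Of the stretching of the two forming bonds in the imaginary mode, C5-C8 makes up 87%.

How far apart do the two reacting carbons stand at that point? The optimised structure has C5-C8 measuring 2.15 Å at the transition state. The forecast of 2.20 Å for C5-C8 came out 0.05 Å too long, which counts as a hit. And the nitrogen and the aryl-bearing carbon? Between them the geometry shows N1-C9 measuring 2.54 Å. The forecast of 2.55 Å for N1-C9 came out 0.01 Å too long, which counts as a hit. Which yardstick do these distances need? The finished ring supplies it, with C5-C8 measuring 1.51 Å at the product end of the path and N1-C9 measuring 1.42 Å.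

An energy means nothing until its terms are fixed. The setting, unless another is named: electronic energy with zero-point energy, ωB97M-V/def2-TZVP//B3LYP-D3(BJ)/def2-SVP, the gas phase, with a barrier measured from the complex of the two partners. How high, then, is the saddle point? The climb comes out as a 13.4 kcal/mol barrier at ωB97M-V/def2-TZVP//B3LYP-D3(BJ)/def2-SVP in the gas phase, in electronic energy with zero-point energy, above the complex of the two partners. The blind forecast of 17.0 kcal/mol for the barrier in electronic energy with zero-point energy above the complex of the two partners at ωB97M-V/def2-TZVP//B3LYP-D3(BJ)/def2-SVP in the gas phase came out 3.6 kcal/mol too high.

What is spent on the way up? The electronic distortion energy of partner A at B3LYP-D3(BJ)/def2-SVP in the gas phase, 8.5 kcal/mol, and that of partner B, 7.5 kcal/mol, are about the same. And what comes back from the contact between the distorted partners? Here the calculation has an electronic interaction energy of -17.0 kcal/mol between the two distorted partners at the transition state at B3LYP-D3(BJ)/def2-SVP in the gas phase. Where does the path end? It closes with a reaction energy of -54.9 kcal/mol at ωB97M-V/def2-TZVP//B3LYP-D3(BJ)/def2-SVP in the gas phase, in electronic energy with zero-point energy, between the minima at the two ends of the path.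

Which way does electron density lean at the saddle point? The frontier orbitals offer two possible gaps. The gap from the HOMO of partner A to the LUMO of partner B at B3LYP-D3(BJ)/def2-SVP, 4.7 eV, is smaller than the gap from the HOMO of partner B to the LUMO of partner A at B3LYP-D3(BJ)/def2-SVP, 5.1 eV. Charge is the next thing to check, and its meaning has to be fixed along with that of bond order. The bond orders are of Wiberg's kind, in the IAO basis and the charges are IAO charges, at B3LYP-D3(BJ)/def2-SVP. Partner A has given up 0.04 e of charge at the transition state, and partner B has taken up 0.04 e of charge at the transition state.

The remaining question is how far the bonds have travelled. At the saddle point the new bonds stand at C5-C8 with a bond order of 0.35 at the transition state and N1-C9 with a bond order of 0.16. The two bonds drawn as multiple show C5-N4 with a bond order of 1.40 and C8-C9 with a bond order of 2.50. Counted as progress, C5-C8 has covered 34% of the way to its product bond order, and N1-C9 has covered 15% of the way to its product bond order. On average the two forming bonds stand at 24% of their change in bond order. The blind forecast that the transition state would be central does not hold: the transition state is early.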